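I start from the drawing: `C[CH2:4][N:3](N)[CH:6]=O>>C/[CH:4]=[N:3]\N.O=[CH2:6]`. N3 carries three groups: an amino group, the formyl carbon C6 and the methylene carbon C4 of an ethyl group. C4 holds a methyl group and H4. C6 holds the oxygen. On the right of the arrow, C6 stands apart from N3 and has taken H4.

I commit to the list of changes. C4-H4 breaks. C6-H4 forms. N3-C6 breaks. C4-N3 rises to a double bond. The amino group stays on N3, and the methyl group stays on C4. That leaves H4, C4, N3 and C6 as the reacting atoms. At the saddle point they form a ring of four atoms.

Now the geometries. The saddle point and the minima on both sides were optimised at B3LYP-D3(BJ)/def2-SVP in gas phase. Two further levels, B3LYP/def2-SVP and ωB97M-V/def2-TZVP, are single points on those geometries. I have three questions. How high is the barrier at each level? What is the reaction energy at each? How far does each number shift from the geometry's own level?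

I fix my convention before I touch an energy. What follows is electronic energy at B3LYP-D3(BJ)/def2-SVP in the gas phase wherever nothing else is named, with each barrier counted from the minimum at the reactant end of the path.

I take the barriers in turn. The calculation finds an 83.6 kcal/mol barrier in electronic energy above the minimum at the reactant end of the path at B3LYP-D3(BJ)/def2-SVP in the gas phase. I write beside it an 84.2 kcal/mol barrier in electronic energy above the minimum at the reactant end of the path at B3LYP/def2-SVP//B3LYP-D3(BJ)/def2-SVP in the gas phase. Then comes an 82.0 kcal/mol barrier in electronic energy above the minimum at the reactant end of the path at ωB97M-V/def2-TZVP//B3LYP-D3(BJ)/def2-SVP in the gas phase.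

Now the two ends of the path. I note a reaction energy of 32.8 kcal/mol in electronic energy between the minima at the two ends of the path at B3LYP-D3(BJ)/def2-SVP in the gas phase. Next on my list stands a reaction energy of 33.2 kcal/mol in electronic energy between the minima at the two ends of the path at B3LYP/def2-SVP//B3LYP-D3(BJ)/def2-SVP in the gas phase. The third entry is a reaction energy of 32.2 kcal/mol in electronic energy between the minima at the two ends of the path at ωB97M-V/def2-TZVP//B3LYP-D3(BJ)/def2-SVP in the gas phase.

That leaves the shifts, and I go through them in the same order. What does the dispersion term do to the barrier? At B3LYP-D3(BJ)/def2-SVP, in electronic energy, the D3(BJ) dispersion term moves the barrier, counted from the minimum at the reactant end of the path, by 0.7 kcal/mol, which counts as about the same. One shift remains, and I read off its direction and its size. In electronic energy in the gas phase, the change from B3LYP-D3(BJ)/def2-SVP to ωB97M-V/def2-TZVP//B3LYP-D3(BJ)/def2-SVP lowers the barrier, counted from the minimum at the reactant end of the path, by 1.6 kcal/mol.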